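In `CCC[C:6]#[N+:8][S-:9].C[C:4](C=O)=[CH2:3]>>CCC[C:6]1=[N:8][S:9][C@@:4](C)(C=O)[CH2:3]1`, C6 carries a propyl group and stands in a triple bond to N8, and N8 carries the terminal sulfur S9, with a formal positive charge on N8 and a formal negative charge on S9. In the other partner, C4 bears a methyl group and an aldehyde group, while C3 is an unsubstituted methylene end. The step drawn here, read from left to right, is a 1,3-dipolar cycloaddition of a nitrile sulfide to an alkene. C6-C3 and S9-C4 are the new bonds. C6-N8 ends as a double bond, and C3-C4 drops to a single bond. The drawn product holds a five-membered ring. In that ring N8 stands between C6 and S9, and C3 is a methylene group between C6 and C4. The propyl group stays on C6, and C4 keeps its methyl and aldehyde groups.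

From these structures the forecaster reasoned that the dipole was an unstable species with a weak nitrogen-sulfur linkage. It thought that such a dipole should react readily with a good acceptor like the enal. It expected the propyl group on C6 to raise the barrier slightly. The forecaster reasoned that the step would run strongly downhill because the dipole was unstable and two strong new bonds would replace two pi bonds.

How high is the climb to the saddle point? Throughout, energies are given in electronic energy at ωB97M-V/def2-TZVP//B3LYP-D3(BJ)/def2-SVP in the gas phase, unless something else is named, and a barrier is counted from the separated molecules. The calculation finds an 8.0 kcal/mol barrier in electronic energy above the separated molecules at ωB97M-V/def2-TZVP//B3LYP-D3(BJ)/def2-SVP in the gas phase. The blind forecast of 13.0 kcal/mol for the barrier in electronic energy above the separated molecules at ωB97M-V/def2-TZVP//B3LYP-D3(BJ)/def2-SVP in the gas phase came out 5.0 kcal/mol too high.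

The same saddle point carries other numbers in other kinds of energy. The first term to enter is the zero-point energy, and it yields an 8.7 kcal/mol barrier in electronic energy with zero-point energy above the separated molecules at ωB97M-V/def2-TZVP//B3LYP-D3(BJ)/def2-SVP in the gas phase. The enthalpy of activation is the difference in heat content between the transition state and the reactants, which holds the electronic energy, the zero-point energy and the thermal energy. That quantity comes out as an 8.5 kcal/mol barrier in enthalpy above the separated molecules at ωB97M-V/def2-TZVP//B3LYP-D3(BJ)/def2-SVP in the gas phase. Free energy is the next kind, with a 21.0 kcal/mol barrier in free energy (harmonic, 1 atm) above the separated molecules at ωB97M-V/def2-TZVP//B3LYP-D3(BJ)/def2-SVP in the gas phase. The treatment of the low modes brings a 21.8 kcal/mol barrier in free energy (low modes after Grimme, 1 atm) above the separated molecules at ωB97M-V/def2-TZVP//B3LYP-D3(BJ)/def2-SVP in the gas phase. The standard state is the remaining choice, and it gives a 19.1 kcal/mol barrier in free energy (harmonic, 1 M) above the separated molecules at ωB97M-V/def2-TZVP//B3LYP-D3(BJ)/def2-SVP in the gas phase and a 19.9 kcal/mol barrier in free energy (low modes after Grimme, 1 M) above the separated molecules at ωB97M-V/def2-TZVP//B3LYP-D3(BJ)/def2-SVP in the gas phase.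

Where the count begins is the next matter. A second start of the count gives a 13.9 kcal/mol barrier in electronic energy above the complex of the two partners at ωB97M-V/def2-TZVP//B3LYP-D3(BJ)/def2-SVP in the gas phase. Free energy from the same zero stands at a 14.9 kcal/mol barrier in free energy (low modes after Grimme, 1 M) above the complex of the two partners at ωB97M-V/def2-TZVP//B3LYP-D3(BJ)/def2-SVP in the gas phase.

What remains is where the step leads. The step has a -47.9 kcal/mol reaction energy in electronic energy between the separate, relaxed molecules of the two sides at ωB97M-V/def2-TZVP//B3LYP-D3(BJ)/def2-SVP in the gas phase. The blind forecast of -48.0 kcal/mol for the reaction energy in electronic energy between the separate, relaxed molecules of the two sides at ωB97M-V/def2-TZVP//B3LYP-D3(BJ)/def2-SVP in the gas phase came out 0.1 kcal/mol too low, which counts as a hit. The path shows a -41.9 kcal/mol reaction energy in electronic energy between the minima at the two ends of the path at ωB97M-V/def2-TZVP//B3LYP-D3(BJ)/def2-SVP in the gas phase. The same minima have a -33.1 kcal/mol reaction energy in electronic energy between the minima at the two ends of the path at B3LYP-D3(BJ)/def2-SVP in the gas phase.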